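In `Br[c:4]1o[cH:6][cH:1][cH:5]1.COC(OC)[CH:9]=[O:7]>>COC(OC)[C@H:9]1[C@H:6]2O[C@:4](Br)([CH:5]=[CH:1]2)[O:7]1`, a bromine atom stands on C4 of the five-membered ring, and the ring oxygen bridges C4 and C6, whose only substituent is a hydrogen. In the other partner, C9 carries the dimethoxymethyl group and a hydrogen, and a double bond joins it to O7. Two bonds form, C6-C9 and C4-O7. C9-O7, C6-C1 and C5-C4 each drop to a single bond, and C1-C5 rises to a double bond. Bromine stays on C4, which in the product is bonded to both the ring oxygen and O7, and the dimethoxymethyl group stays on C9.

As drawn, from left to right, this step is a hetero-Diels-Alder reaction of a diene with a heterodienophile.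

The saddle point and the minima on both sides were optimised at B3LYP-D3(BJ)/def2-SVP. At the saddle point the reacting atoms form a ring of six atoms, and the shape, with dimethoxymethyl as the reference group, is exo. How high does this saddle point lie, and where does the product stand against the reactants? How far do these numbers differ from one level to the next?

For the discussion that follows, unless something else is named, an energy here is an electronic energy at B3LYP-D3(BJ)/def2-SVP in the gas phase and a barrier is counted from the separated molecules. The calculation arrives at a barrier that comes to 18.7 kcal/mol above the separated molecules, in electronic energy at B3LYP-D3(BJ)/def2-SVP in the gas phase. The step as a whole comes to a reaction energy of -0.7 kcal/mol between the separate, relaxed molecules of the two sides, in electronic energy at B3LYP-D3(BJ)/def2-SVP in the gas phase.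

The structures now stay as they are. A single point with the same basis set and another functional yields a barrier that comes to 15.3 kcal/mol above the separated molecules, in electronic energy at PBE0-D3(BJ)/def2-SVP//B3LYP-D3(BJ)/def2-SVP in the gas phase. For the two sides of the step, it gives a reaction energy of -8.3 kcal/mol between the separate, relaxed molecules of the two sides, in electronic energy at PBE0-D3(BJ)/def2-SVP//B3LYP-D3(BJ)/def2-SVP in the gas phase. Set beside the starting level, the shift reads plainly on the saddle point: with B3LYP-D3(BJ)/def2-SVP as the reference, PBE0-D3(BJ)/def2-SVP//B3LYP-D3(BJ)/def2-SVP gives a barrier, counted from the separated molecules, that is 3.4 kcal/mol lower, in electronic energy in the gas phase.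

Last comes a single point with another functional and another basis set, which brings a barrier that comes to 20.4 kcal/mol above the separated molecules, in electronic energy at ωB97M-V/def2-TZVP//B3LYP-D3(BJ)/def2-SVP in the gas phase. The two sides of the step stand at a reaction energy of -5.0 kcal/mol between the separate, relaxed molecules of the two sides, in electronic energy at ωB97M-V/def2-TZVP//B3LYP-D3(BJ)/def2-SVP in the gas phase. For the saddle point of this exo approach, the remaining shift is this one: with B3LYP-D3(BJ)/def2-SVP as the reference, ωB97M-V/def2-TZVP//B3LYP-D3(BJ)/def2-SVP gives a barrier, counted from the separated molecules, that is 1.7 kcal/mol higher, in electronic energy in the gas phase.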